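Both reactions start from the same alcohol, `CCO`, and both end with the same carbonyl compound, `CC=O`. In both, the alcohol passes two hydrogens to a carbon-nitrogen double bond with a methyl group on its nitrogen. I write out the 3-pyridyl case with its labels: `C[CH2:4][OH:1].C/[N:3]=[CH:2]/c1cccnc1>>C[CH:4]=[O:1].C[NH:3][CH2:2]c1cccnc1`. I read the labels one hydrogen at a time. H4 leaves C4 and ends on C2. H1 leaves O1 and ends on N3. So H4-C2 and H1-N3 form, while H4-C4 and O1-H1 break. C4-O1 rises to a double bond and C2-N3 drops to a single bond.

Now the one thing that differs. The partner is `C/[N:3]=[CH:2]/c1cccnc1` in one reaction and `C/[N:3]=[CH:2]/C1OCCO1` in the other. One has a 3-pyridyl group on C2, the other a 1,3-dioxolan-2-yl group. C2 gains a bond to the former H4, so the varied group sits directly on a reacting atom.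

I have three questions. What does the swap do to the barrier? Does it touch the bonds of H4, right at the group? Or does it reach H1-N3 and O1-H1, further off?

I start with the energy, and I fix the convention: energies are given in electronic energy at ωB97M-V/def2-TZVP//B3LYP-D3(BJ)/def2-SVP in the gas phase and a barrier is counted from the separated molecules, unless something else is named. In the calculation, going from the 3-pyridyl member to the 1,3-dioxolan-2-yl member lowers the barrier in electronic energy above the separated molecules at ωB97M-V/def2-TZVP//B3LYP-D3(BJ)/def2-SVP in the gas phase by 1.3 kcal/mol, from 30.0 kcal/mol to 28.7 kcal/mol.

Next I open up each transition state, with one definition in hand: bond orders are Wiberg bond orders in the IAO basis, at B3LYP-D3(BJ)/def2-SVP. The group stands on C2. I take H4-C2 and H4-C4 now, the two bonds of the hydrogen arriving there. The two members are about the same in the H4-C2 distance, the H4-C4 distance, the share of its change in bond order that H4-C2 has made and the share of its change in bond order that H4-C4 has made, all at the transition state.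

Then I turn to the other hydrogen. H1-N3 is the bond forming at N3. How long is it? H1-N3 at the transition state of the 1,3-dioxolan-2-yl member, 1.19 Å, is longer than that bond at the transition state of the 3-pyridyl member, 1.12 Å. How far has it come? The share of its change in bond order that H1-N3 has made at the transition state of the 3-pyridyl member, 68%, is larger than that at the transition state of the 1,3-dioxolan-2-yl member, 56%.

O1-H1 is next, the bond breaking at the oxygen. How far has it come? The share of its change in bond order that O1-H1 has made at the transition state of the 3-pyridyl member, 69%, is larger than that at the transition state of the 1,3-dioxolan-2-yl member, 57%.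

Now I look inside each member. Which bonds are further along in the 3-pyridyl case? O1-H1 and H1-N3 are about equally far along at the transition state of the 3-pyridyl member, and at the transition state of the 3-pyridyl member, O1-H1 is further along than H4-C2. I ask the same of the other member. At the transition state of the 1,3-dioxolan-2-yl member, O1-H1 and H1-N3 are about equally far along, and O1-H1 is further along than H4-C2 at the transition state of the 1,3-dioxolan-2-yl member.

Where on the path do these saddle points stand? The transition state is central in both members.

Where does each reaction end? The reaction energy in electronic energy between the separate, relaxed molecules of the two sides at ωB97M-V/def2-TZVP//B3LYP-D3(BJ)/def2-SVP in the gas phase for the 3-pyridyl member, -2.5 kcal/mol, is higher than that for the 1,3-dioxolan-2-yl member, -8.0 kcal/mol.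

I also check the geometry's own level. There, the barrier in electronic energy above the separated molecules at B3LYP-D3(BJ)/def2-SVP in the gas phase for the 1,3-dioxolan-2-yl member, 16.6 kcal/mol, is lower than that for the 3-pyridyl member, 19.9 kcal/mol.

One distance remains, and I measure it now. O1-H1 at the transition state of the 3-pyridyl member, 1.41 Å, is longer than that bond at the transition state of the 1,3-dioxolan-2-yl member, 1.29 Å.

Does the O1-H1 distance at the transition state go along with the barrier here?

In this pair the lower barrier in electronic energy above the separated molecules at ωB97M-V/def2-TZVP//B3LYP-D3(BJ)/def2-SVP in the gas phase goes with the shorter O1-H1 distance at the transition state.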